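`F/[CH:1]=[CH:3]/[CH:6]=[CH2:8].O=C1CCC[C:7](Cl)=[CH:9]1`

I start with the bonds. Two new bonds have to be made: C8-C7 forms and C1-C9 forms. None of the old bonds is cut outright. I write the partners down. The diene is `F/[CH:1]=[CH:3]/[CH:6]=[CH2:8]`, with fluorine on C1 and a plain methylene end at C8. The other partner is `O=C1CCC[C:7](Cl)=[CH:9]1`, a ring of six atoms as drawn, with chlorine on C7 and the carbonyl carbon next to C9.

Now the bookkeeping inside the diene. C8-C6 drops to a single bond. C3-C1 drops to a single bond. C6-C3 rises to a double bond. In the enone, C7-C9 drops to a single bond. That leaves me with `O=C1CCC[C@:7]2(Cl)[CH2:8][CH:6]=[CH:3][C@H:1](F)[C@H:9]12`, where C7 carries the chlorine at a ring junction and C1 carries the fluorine.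

What does the saddle point look like? The reacting atoms C1, C3, C6, C8, C7 and C9 form a ring of six atoms there, and the approach is endo. The saddle point and the minima on both sides were optimised at B3LYP-D3(BJ)/def2-SVP. Every other level is a single point on those structures.

How high is the barrier, and how does its value differ between levels? I fix the convention before any energy: what follows is electronic energy at B3LYP-D3(BJ)/def2-SVP in the gas phase wherever nothing else is named, with each barrier counted from the separated molecules.

I begin with the geometry's own level. The calculation finds a barrier in electronic energy above the separated molecules at B3LYP-D3(BJ)/def2-SVP in the gas phase that comes to 17.8 kcal/mol. For the whole step it finds a reaction energy in electronic energy between the separate, relaxed molecules of the two sides at B3LYP-D3(BJ)/def2-SVP in the gas phase that comes to -34.9 kcal/mol.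

Next I keep the name of the method and change the basis set. Here I get a barrier in electronic energy above the separated molecules at B3LYP-D3(BJ)/6-31G(d)//B3LYP-D3(BJ)/def2-SVP in the gas phase that comes to 17.4 kcal/mol. As for the shift, set against B3LYP-D3(BJ)/def2-SVP, B3LYP-D3(BJ)/6-31G(d)//B3LYP-D3(BJ)/def2-SVP moves the barrier, counted from the separated molecules, by 0.4 kcal/mol, which counts as about the same, both in electronic energy in the gas phase. The step as a whole has a reaction energy in electronic energy between the separate, relaxed molecules of the two sides at B3LYP-D3(BJ)/6-31G(d)//B3LYP-D3(BJ)/def2-SVP in the gas phase that comes to -34.0 kcal/mol.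

Now I return to the geometry's basis set and take the next level by name. The single points yield a barrier in electronic energy above the separated molecules at PBE0-D3(BJ)/def2-SVP//B3LYP-D3(BJ)/def2-SVP in the gas phase that comes to 16.3 kcal/mol. Set against B3LYP-D3(BJ)/def2-SVP, PBE0-D3(BJ)/def2-SVP//B3LYP-D3(BJ)/def2-SVP lowers the barrier, counted from the separated molecules, by 1.5 kcal/mol, both in electronic energy in the gas phase. Beside it stands a reaction energy in electronic energy between the separate, relaxed molecules of the two sides at PBE0-D3(BJ)/def2-SVP//B3LYP-D3(BJ)/def2-SVP in the gas phase that comes to -43.8 kcal/mol.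

One level remains, and both parts of its name are new. What does it give for the same saddle point? The answer is a barrier in electronic energy above the separated molecules at M06-2X/6-311+G(d,p)//B3LYP-D3(BJ)/def2-SVP in the gas phase that comes to 22.3 kcal/mol. With it comes a reaction energy in electronic energy between the separate, relaxed molecules of the two sides at M06-2X/6-311+G(d,p)//B3LYP-D3(BJ)/def2-SVP in the gas phase that comes to -37.3 kcal/mol. I close with its shift: set against B3LYP-D3(BJ)/def2-SVP, M06-2X/6-311+G(d,p)//B3LYP-D3(BJ)/def2-SVP raises the barrier, counted from the separated molecules, by 4.5 kcal/mol, both in electronic energy in the gas phase.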